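`C=CC[N+:1](=[CH2:7])[O-:9].CCO[C:5]#[CH:8]`

Let us start at the board with the bonds. Two new bonds have to be made: C7-C5 forms, and O9-C8 forms. We write the whole thing out as `C=CC[N+:1](=[CH2:7])[O-:9].CCO[C:5]#[CH:8]>>C=CC[N:1]1[CH2:7][C:5](OCC)=[CH:8][O:9]1`. One partner is `C=CC[N+:1](=[CH2:7])[O-:9]`, where N1 carries a formal positive charge, O9 a formal negative charge, and C7 is a methylene end doubly bonded to N1. An allyl group hangs on N1 and takes no part in the bond changes. The other partner is `CCO[C:5]#[CH:8]`, with a triple bond between C5 and C8. C5 bears the ethoxy group, and C8 bears a hydrogen.

Now the bonds that give way as drawn. C7-N1 drops to a single bond. C5-C8 goes from triple to double in the drawing. In the product `C=CC[N:1]1[CH2:7][C:5](OCC)=[CH:8][O:9]1` the atoms N1, C7, C5, C8 and O9 make a ring of five, and the ethoxy group still stands on C5, next to the methylene carbon C7. At the transition state the reacting atoms form a ring of five atoms as well.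

What do we want to know? How high is the climb? Where on the path does the transition state lie? How does the shape of the path look: do the bond changes come in a single sweep or with a pause between them? And where does each new bond reach the midpoint of its change?

Two conventions, and then we walk. For energies: energies are given in electronic energy at B3LYP-D3(BJ)/def2-SVP in the gas phase, unless something else is named, and a barrier is counted from the complex of the two partners. For the bonds: the bond orders are of Wiberg's kind, in the IAO basis.

We begin on the reactant side and look at the two gaps, from C7 to C5 and from O9 to C8. 26% into the stretch of the path in which the bonds change, the electronic energy at B3LYP-D3(BJ)/def2-SVP in the gas phase stands at 13.4 kcal/mol above the complex of the two partners; C7-C5 is 2.31 Å long (bond order 0.19), O9-C8 is 2.36 Å long (0.16).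

Next we ask for the top itself. In the calculation, the transition state comes at 38% of the stretch of the path in which the bonds change. Judged by how far the bond changes have come, the transition state is early. The height of that point comes out as a 14.9 kcal/mol barrier in electronic energy above the complex of the two partners at B3LYP-D3(BJ)/def2-SVP in the gas phase. A single-point energy on the same geometry yields a 17.9 kcal/mol barrier in electronic energy above the complex of the two partners at ωB97M-V/def2-TZVP//B3LYP-D3(BJ)/def2-SVP in the gas phase.

What of the shape of the path? Here along the path the bonds change in one stage.

Then the midpoints of the two new bonds, each taken by itself. For the carbon-carbon bond, C7-C5 is half changed at 47% of the stretch of the path in which the bonds change. For the oxygen-carbon bond, O9-C8 is half changed at 56% of that stretch.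

Past both midpoints we stop once again on the product side. The things to look at there are the same two distances, their bond orders, and where the energy stands relative to the complex. 75% into the stretch of the path in which the bonds change, the electronic energy at B3LYP-D3(BJ)/def2-SVP in the gas phase stands at 10.1 kcal/mol below the complex of the two partners; C7-C5 is 1.64 Å long (bond order 0.87), O9-C8 is 1.87 Å long (0.73).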